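In `C[C@H:7]1[CH:6]=[C:8](c2ccccc2Cl)[CH2:2][N:4]=[N:3]1`, a methyl group and one hydrogen sit on C7, an ortho-chlorophenyl group sits on C8, one hydrogen sits on C6 and two hydrogens sit on C2, while the neighbouring nitrogens N3 and N4 carry no substituent. The products as drawn are `C/[CH:7]=[CH:6]/[C:8](c1ccccc1Cl)=[CH2:2]` and `[N:4]#[N:3]`. As drawn, from left to right, this step is a retro-Diels-Alder loss of dinitrogen from a 3,6-dihydropyridazine to a diene. The reactant is one six-membered ring of four carbons and two nitrogens, with one carbon-carbon double bond and one nitrogen-nitrogen double bond. N3 is bonded to C7, N4 is bonded to C2, and C7 is a stereocentre as drawn. The product side holds two separate molecules. One is the diene, a chain running C7, C6, C8, C2, with the methyl group and C8 trans across C7-C6 and with C2 as a terminal methylene. The other is dinitrogen, made up of N3 and N4 alone. Two bonds break: C7-N3 and C2-N4. C7-C6 rises to a double bond, C8-C2 rises to a double bond, and C6-C8 drops to a single bond. N4-N3 is double in the ring and triple in dinitrogen. C7 of the diene is no stereocentre.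

A reaction energy is the difference between the separate, relaxed molecules of the two sides; all energies are electronic energies in the gas phase; both levels are run on one set of geometries, from B3LYP-D3(BJ)/def2-SVP. This step's reaction energy is -30.4 kcal/mol at B3LYP-D3(BJ)/def2-SVP and -36.9 kcal/mol at B3LYP-D3(BJ)/def2-TZVP, a shift of -6.5 kcal/mol. Within the class, over 345 counted steps, the shift has its median at -6.1 kcal/mol; -6.6 kcal/mol to -5.5 kcal/mol holds eight of ten; this step is among those counted and lies inside that span. For a further step of this class, take 6.1 kcal/mol off the value at B3LYP-D3(BJ)/def2-SVP, and the result estimates that step's reaction energy at B3LYP-D3(BJ)/def2-TZVP, allowing 0.6 kcal/mol, that span's farthest reach from its median; such a margin covers the move from one level to the other and says nothing of the error left at the second. Worked on this step, -30.4 kcal/mol less 6.1 kcal/mol makes -36.5 kcal/mol, against -36.9 kcal/mol at B3LYP-D3(BJ)/def2-TZVP, 0.4 kcal/mol away, inside the margin.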